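`[H]/[N:8]=[C:5](/[C:3](O)=[CH:2]\C)[NH:7]C`

Two bonds carry this step: N7-C2 forms and N7-C5 breaks, so the methylamino group leaves one carbon for another. In the reactant `[H]/[N:8]=[C:5](/[C:3](O)=[CH:2]\C)[NH:7]C`, N7 is attached to C5, the carbon that also holds the imine nitrogen N8 by a double bond. C5 is joined by a single bond to C3, which bears the hydroxyl group, and C3 is joined by a double bond to C2, the carbon with the methyl group. In the product `C[CH:2]([C:3](O)=[C:5]=[NH:8])[NH:7]C`, N7 stands on C2. The skeleton is redrawn along with it: C3-C2 drops to a single bond, and C5-C3 rises to a double bond. C5 then holds two double bonds, one to C3 and one to N8. At the saddle point the atoms N7, C5, C3 and C2 form a ring of four, and C5-N8, which also changes according to the computed bond orders, lies outside that ring.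

The saddle point and the minima on both sides of it were optimised at B3LYP-D3(BJ)/def2-SVP; every other level named below enters as a single point on those structures. How high is the barrier for moving N7 across this ring of four, and how far does the number differ from one level to the next? What does the product with its two double bonds at C5 cost against the reactant?

A convention comes before the numbers: energies are given in electronic energy at B3LYP-D3(BJ)/def2-SVP in the gas phase, unless something else is named, and a barrier is counted from the minimum at the reactant end of the path. For the climb to the saddle point, the barrier in electronic energy above the minimum at the reactant end of the path in the gas phase, always with the saddle point and the minima on both sides as optimised at B3LYP-D3(BJ)/def2-SVP, comes to 76.5 kcal/mol at B3LYP-D3(BJ)/def2-SVP, 77.1 kcal/mol at B3LYP/def2-SVP, 75.9 kcal/mol at M06-2X/def2-TZVP and 75.1 kcal/mol at ωB97M-V/def2-TZVP. The products' side of the path gives a reaction energy in electronic energy between the minima at the two ends of the path at B3LYP-D3(BJ)/def2-SVP in the gas phase that comes to 37.1 kcal/mol.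

The levels can now be taken by name, beginning with the one that leaves the dispersion term out. There, at B3LYP-D3(BJ)/def2-SVP, in electronic energy, the D3(BJ) dispersion term moves the barrier, counted from the minimum at the reactant end of the path, by 0.6 kcal/mol, which counts as about the same. The same level yields a reaction energy in electronic energy between the minima at the two ends of the path at B3LYP/def2-SVP//B3LYP-D3(BJ)/def2-SVP in the gas phase that comes to 37.3 kcal/mol.

Next comes the single point with another functional and another basis set: in electronic energy in the gas phase, the change from B3LYP-D3(BJ)/def2-SVP to M06-2X/def2-TZVP//B3LYP-D3(BJ)/def2-SVP moves the barrier, counted from the minimum at the reactant end of the path, by 0.6 kcal/mol, which counts as about the same. For the two ends of the path the calculation finds a reaction energy in electronic energy between the minima at the two ends of the path at M06-2X/def2-TZVP//B3LYP-D3(BJ)/def2-SVP in the gas phase that comes to 33.3 kcal/mol.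

The remaining level gives a reaction energy in electronic energy between the minima at the two ends of the path at ωB97M-V/def2-TZVP//B3LYP-D3(BJ)/def2-SVP in the gas phase that comes to 33.7 kcal/mol. As for the saddle point, in electronic energy in the gas phase, the change from B3LYP-D3(BJ)/def2-SVP to ωB97M-V/def2-TZVP//B3LYP-D3(BJ)/def2-SVP lowers the barrier, counted from the minimum at the reactant end of the path, by 1.4 kcal/mol.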